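`C/[N:1]=[CH:4]/[O:9][CH:5]=O`

A: The single change sits on C5: a hydrogen in `C/[N:1]=[CH:4]/[O:9][CH:5]=O`, a trifluoromethyl group in `C/N=C/OC(=O)C(F)(F)F`.

B: Is C5 a reacting atom, or does the group sit further off?

A: C5 is a reacting atom. The trifluoromethyl member, as drawn, runs `C/[N:1]=[CH:4]/[O:9][C:5](=O)C(F)(F)F>>C[N:1]([CH:4]=[O:9])[C:5](=O)C(F)(F)F`. N1-C5 forms and O9-C5 breaks. Meanwhile C4-N1 drops to a single bond and C4-O9 rises to a double bond. The varied group stands on the one atom that gains one bond and loses another.

B: Two things are open, then. How high is the barrier in each member, and what does each transition state look like?

A: Barriers are counted from the reactant at its lowest located minimum; unless something else is named they are given in electronic energy, in the gas phase, at ωB97M-V/def2-TZVP//B3LYP-D3(BJ)/def2-SVP. In the calculation, going from the hydrogen member to the trifluoromethyl member lowers the barrier in electronic energy above the reactant at its lowest located minimum at ωB97M-V/def2-TZVP//B3LYP-D3(BJ)/def2-SVP in the gas phase by 6.5 kcal/mol, from 23.8 kcal/mol to 17.3 kcal/mol.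

B: Now the transition states.

A: By bond order is meant the Wiberg bond order in the IAO basis, by charge the IAO charge, at B3LYP-D3(BJ)/def2-SVP.

B: Take the bonds at C5 one at a time: O9-C5, the bond that breaks, then N1-C5, the bond that forms. How far has each come?

A: At the transition state of the trifluoromethyl member, O9-C5 and N1-C5 are about equally far along. Across the pair, the mean share of their change in bond order that the two forming and breaking bonds have made at the transition state of the hydrogen member, 46%, and that at the transition state of the trifluoromethyl member, 42%, are about the same.

B: Where on the path does that put the saddle point?

A: The optimised structures place it plainly: the transition state is central in both members.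

B: How evenly do the two bonds change?

A: The synchronicity at the transition state of the trifluoromethyl member, 0.98, is larger than that at the transition state of the hydrogen member, 0.89.

B: And the atoms? Start with C5, the carrier of the group.

A: The charge on C5 at the transition state of the trifluoromethyl member, 0.45 e, is more positive than that at the transition state of the hydrogen member, 0.37 e.

B: What about its two neighbours in the step, the nitrogen and the oxygen?

A: At the nitrogen, the charge on N1 at the transition state of the hydrogen member, -0.26 e, is more negative than that at the transition state of the trifluoromethyl member, -0.23 e. At the oxygen, the charge on O9 at the transition state of the hydrogen member, -0.41 e, is more negative than that at the transition state of the trifluoromethyl member, -0.38 e.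

B: Where does the step end?

A: The products are `CN(C=O)C=O` and `CN(C=O)C(=O)C(F)(F)F`. For these, the reaction energy in electronic energy between the separate, relaxed molecules of the two sides at ωB97M-V/def2-TZVP//B3LYP-D3(BJ)/def2-SVP in the gas phase for the trifluoromethyl member, -19.6 kcal/mol, is higher than that for the hydrogen member, -20.7 kcal/mol.

B: And the two barriers at the level used for the geometries?

A: There, the barrier in electronic energy above the reactant at its lowest located minimum at B3LYP-D3(BJ)/def2-SVP in the gas phase for the hydrogen member, 22.8 kcal/mol, is higher than that for the trifluoromethyl member, 15.9 kcal/mol.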